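`F[C:5]1=[C:9](Cl)[CH2:1][N:8]=[N:7][CH2:2]1>>F[C:5]([C:9](Cl)=[CH2:1])=[CH2:2].[N:8]#[N:7]`

`C[Si](C)(C)[C:5]1=[C:9](Cl)[CH2:1][N:8]=[N:7][CH2:2]1>>C[Si](C)(C)[C:5]([C:9](Cl)=[CH2:1])=[CH2:2].[N:8]#[N:7]`

As drawn, from left to right, either reaction is a retro-Diels-Alder loss of dinitrogen from a 3,6-dihydropyridazine to a diene.

The fluoro member and the trimethylsilyl member share one skeleton: a six-membered ring of four carbons and two nitrogens. Going round it from C1, the ring runs to N8, across the nitrogen-nitrogen double bond to N7, on to C2, then to C5, across the carbon-carbon double bond to C9, and back to C1. C1 and C2 are methylene carbons, and C9 carries a chlorine in both molecules.

The same bonds change in both reactions. C1-N8 breaks and C2-N7 breaks, so the ring opens, and no new bond joins atoms that were apart. C1-C9 rises to a double bond, C5-C2 rises to a double bond, and C9-C5 drops to a single bond. N7 and N8 leave as dinitrogen, with a triple bond between them.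

The one change is the group on C5: a fluorine atom in the fluoro member, a trimethylsilyl group attached through silicon in the trimethylsilyl member. Neither of the two breaking bonds touches C5, but it sits directly next to C2, which gives up N7. Its bond to the group stays in place.

The products are dinitrogen and an open four-carbon diene, C1, C9, C5, C2, with methylene ends and the chlorine and the varied group on its two inner carbons.

Which barrier is the lower is said only for gaps over 1.0 kcal/mol; no structure is optimised anew in the solvent model: the geometries are the gas-phase ones; the two barriers have one kind of zero: the reactant at its lowest located minimum; the kind of energy and the level stay the same throughout: electronic energy, at B3LYP-D3(BJ)/def2-SVP.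

The fluoro member comes to a barrier of 10.1 kcal/mol in the gas phase, the trimethylsilyl member to one of 10.8 kcal/mol, a gap of 0.7 kcal/mol: too close to call.

In a conductor-like polarizable continuum model of acetonitrile the barrier is 11.4 kcal/mol for the fluoro member and 12.7 kcal/mol for the trimethylsilyl member; between the two lies a gap of 1.3 kcal/mol, the fluoro member being the lower.

Going from the gas phase to the conductor-like model of acetonitrile, the barrier of the fluoro member moves by +1.3 kcal/mol, that of the trimethylsilyl member by +1.9 kcal/mol; the gap between the two, counted as the trimethylsilyl member's barrier less the fluoro member's, changes from +0.7 kcal/mol to +1.3 kcal/mol, by 0.6 kcal/mol.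

With 315 pairs of 253 reactions of this class counted, barriers move by 1.9 kcal/mol in the median, gaps by 0.4 kcal/mol, each taken without its sign; in eight of ten pairs the gap moves by 0.8 kcal/mol at most; among the 144 pairs with a called gap in the gas phase the order is the same in the conductor-like model of acetonitrile for 124, the other way round for 1 and too close to call for 19; this pair is one of those counted.

With a further pair of the class in view, the gap in the conductor-like model of acetonitrile is estimated as the gap in the gas phase, plus or minus 0.8 kcal/mol in eight cases of ten; the barriers themselves move at least twice as far: 1.9 kcal/mol in the median against 0.4 kcal/mol; what is counted is how the change of medium carries through a pair, not the error of the continuum model.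

Here the gap moves by 0.6 kcal/mol and so lies within the 0.8 kcal/mol that eight of ten keep; too close to call in the gas phase, the pair's order is called in the conductor-like model of acetonitrile: the fluoro member has the lower barrier.

How often such an estimate holds was counted on some computed cases of the class; for further cases it may hold less often.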